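The step `CC(=O)[CH:8]=[N+:2]=[N-:7].C[C:5]#[C:9]c1ncco1>>CC(=O)[C@H:8]1[N:2]=[N:7][C:5](C)=[C:9]1c1ncco1` has two bonds to make, C8-C9 and N7-C5, and no bond is drawn as breaking. As drawn, from left to right, this step is a 1,3-dipolar cycloaddition of a diazo compound to an alkyne. C8-N2, double in the diazo compound, drops to a single bond, and C9-C5, triple in the alkyne, stands as a double bond in the ring as drawn. C8 carries the acetyl group and one hydrogen; C9 carries the five-membered ring that holds one oxygen and one nitrogen; C5 carries the methyl group. The new bonds pair C8 with C9, the ring-bearing end of the alkyne, and N7 with C5, its methyl-bearing end. Read round the product, the atoms C8, N2, N7, C5 and C9 make up a five-membered ring, and C8 there carries the acetyl group, its hydrogen, N2 and C9. The ring as drawn holds a double bond between N2 and N7 and another between C5 and C9.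

How high the path runs and where the transition state stands are matters for the calculation. For all that comes, what follows is electronic energy at B3LYP-D3(BJ)/def2-SVP in the gas phase, with each barrier counted from the complex of the two partners, wherever nothing else is named. For the bonds, charges are IAO charges and bond orders are Wiberg bond orders in the IAO basis.

Attention belongs on the atom pairs C8-C9 and N7-C5: 26% into the stretch of the path in which the bonds change, the electronic energy at B3LYP-D3(BJ)/def2-SVP in the gas phase stands at 23.6 kcal/mol above the complex of the two partners; C8-C9 is 2.35 Å long (bond order 0.20), N7-C5 is 2.32 Å long (0.19). Where does the transition state lie? 36% of the stretch of the path in which the bonds change lies before the transition state. There the reacting atoms form a ring of five atoms, and the shape is s-cis: the carbonyl group on C8, which takes no part, has its oxygen on the same side of its bond to C8 as the double bond C8-N2. How high does it stand? The calculation places there a barrier that comes to 24.8 kcal/mol in electronic energy above the complex of the two partners at B3LYP-D3(BJ)/def2-SVP in the gas phase. Beside it stands a barrier that comes to 26.2 kcal/mol in electronic energy above the complex of the two partners at ωB97M-V/def2-TZVP//B3LYP-D3(BJ)/def2-SVP in the gas phase. How far have the two forming bonds come at that point? Early or late is judged here by the bond orders: on average the two forming bonds have come 28% of their way at the transition state (early under 40%, late over 60%), which makes it early; the place on the way, in per cent of the stretch, is a second measure. For the step as a whole, along the path the bonds change in one stage.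

On the far side of the transition state, the bonds to read are still C8-C9 and N7-C5: 77% into the stretch of the path in which the bonds change, the electronic energy at B3LYP-D3(BJ)/def2-SVP in the gas phase stands at 2.3 kcal/mol below the complex of the two partners; C8-C9 is 1.75 Å long (bond order 0.84), N7-C5 is 1.79 Å long (0.80). The path goes on beyond the point at 77% of that stretch: the energy there is still 35.0 kcal/mol above the minimum at the product end of the path. The whole step comes out with a reaction energy that comes to -37.3 kcal/mol in electronic energy between the minima at the two ends of the path at B3LYP-D3(BJ)/def2-SVP in the gas phase.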